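The forecaster could see the drawn structures and the bonds that change, along with the level and the medium. It could see no number of the calculation. The step before it is `Fc1ccccc1[C:3]#[N+:2][S-:7].COC[C:6]#[CH:8]>>COC[c:6]1[c:3](-c2ccccc2F)[n:2][s:7][cH:8]1`. The step drawn here, read from left to right, is a 1,3-dipolar cycloaddition of a nitrile sulfide to an alkyne. Partner A is `Fc1ccccc1[C:3]#[N+:2][S-:7]`, which bears N2, C3 and S7, and partner B is `[CH:8]#[C:6]COC`, which bears C6 and C8.

The drawing of partner A shows C3 carrying a fluorophenyl ring and bound to N2, with S7 bound to N2 at the other end of the chain. In partner B, C6 carries the methoxymethyl group and C8 carries one hydrogen. Two bonds form, C3-C6 and S7-C8. The product holds a five-membered ring. In that product the fluorophenyl ring stays on C3 and the methoxymethyl group stays on C6.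

The forecaster reasoned that the step would be strongly exothermic because a new ring would form and the unusual linear dipole would be consumed. It concluded that the transition state should come early with both new bonds still long. The forecaster expected the carbon-carbon contact to be the tighter one because two small atoms would overlap well. It reasoned that the sulfur-carbon contact would stay the longer one because of the larger sulfur atom. The forecaster judged the dipole reactive and the alkyne unactivated, and it inferred a barrier from that pairing of partners.

The geometry of the saddle point comes first. The optimised structure has C3-C6 at 2.39 Å at the transition state. The forecast of 2.25 Å for C3-C6 is 0.14 Å shorter than the calculated value and counts as a hit. At the sulfur terminus the calculation has S7-C8 at 2.63 Å. The forecast of 2.50 Å for S7-C8 is 0.13 Å shorter than the calculated value and counts as a hit. The closed ring has C3-C6 at 1.45 Å at the product end of the path and S7-C8 at 1.72 Å.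

Lengths are one measure of the bonding, and the electronic description is a second. For that description, the charges are IAO charges and the bond orders are of Wiberg's kind, in the IAO basis, at B3LYP-D3(BJ)/def2-SVP. The computed structure has C3-C6 with a bond order of 0.22 at the transition state and S7-C8 with a bond order of 0.26. Within the two partners stand C3-N2 with a bond order of 2.16 and C6-C8 with a bond order of 2.60. C3-C6 stands at 18% of its change in bond order, and S7-C8 stands at 21% of its change in bond order. On average the two forming bonds stand at 20% of their change in bond order, with a synchronicity of 0.93 at the transition state. The blind forecast that the transition state would be early holds: this is an early transition state. The path runs in one stage, and S7-C8 and C3-C6 are about equally far along at the transition state.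

Charge is the next question. Between the partners, partner A has given up 0.06 e of charge at the transition state, and partner B has taken up 0.06 e of charge at the transition state. At the sulfur terminus the calculation shows a charge of -0.10 e on S7 at the reactant end of the path and a charge of 0.06 e on S7 at the transition state.

The energies remain. The level is ωB97M-V/def2-TZVP//B3LYP-D3(BJ)/def2-SVP in the gas phase and the energies are given in enthalpy, unless something else is named; a barrier is counted from the separated molecules. The energy of the saddle point can be divided into the cost of deforming each partner and the interaction between the deformed pair. The electronic distortion energy of partner B at B3LYP-D3(BJ)/def2-SVP in the gas phase, 10.3 kcal/mol, is smaller than that of partner A, 13.8 kcal/mol. The 13.8 kcal/mol of electronic energy to distort partner A, the 10.3 kcal/mol of electronic energy to distort partner B and the electronic interaction energy of -18.9 kcal/mol between them add up to the barrier of 5.2 kcal/mol in electronic energy above the separated molecules at B3LYP-D3(BJ)/def2-SVP in the gas phase. For the step as a whole the calculation gives a -84.9 kcal/mol reaction energy in enthalpy between the separate, relaxed molecules of the two sides at ωB97M-V/def2-TZVP//B3LYP-D3(BJ)/def2-SVP in the gas phase. The climb to the transition state comes out as a 10.2 kcal/mol barrier in enthalpy above the separated molecules at ωB97M-V/def2-TZVP//B3LYP-D3(BJ)/def2-SVP in the gas phase. The blind forecast of 12.0 kcal/mol for the barrier in enthalpy above the separated molecules at ωB97M-V/def2-TZVP//B3LYP-D3(BJ)/def2-SVP in the gas phase lies 1.8 kcal/mol over the calculated value and counts as a hit.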